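`Clc1ccc([S@+:2]([CH2-:1])[CH2:3][CH3:4])cc1`

The question: how high is the barrier of this sulfur ylide step, and how far does the number differ from level to level on one set of optimised structures?

The sulfur atom S2 of the reactant carries three groups: a chlorophenyl ring with the chlorine para to sulfur, the methylene carbon C1, and an ethyl group bound through C3. S2 bears a formal positive charge and C1 a formal negative charge. The ethyl group ends in the methyl carbon C4, which holds H4. The step as drawn is `Clc1ccc([S@+:2]([CH2-:1])[CH2:3][CH3:4])cc1>>Clc1ccc([S:2][CH3:1])cc1.[CH2:3]=[CH2:4]`. The new bond H4-C1 forms, while H4-C4 and C3-S2 break. C4-C3 rises to a double bond. The two charges are gone on the right-hand side, which shows the neutral sulfide `CSc1ccc(Cl)cc1` and the alkene `C=C`. The step drawn here, read from left to right, is an alpha',beta elimination of a free sulfonium ylide over five centres, the ylide carbon taking the beta hydrogen, giving an alkene and a sulfide.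

The saddle point and the minima on both sides were optimised at B3LYP-D3(BJ)/def2-SVP, and every other level here is a single point on those structures. Two things are open. How high is the barrier at that level, and what does each other level give for this saddle point?

Here the level is B3LYP-D3(BJ)/def2-SVP in the gas phase, energies are told in electronic energy and a barrier is measured from the reactant at its lowest located minimum, save where something else is named. For this step the calculation finds a barrier of 11.9 kcal/mol at B3LYP-D3(BJ)/def2-SVP in the gas phase, in electronic energy, above the reactant at its lowest located minimum. Its counterpart for the whole reaction is a reaction energy of -29.6 kcal/mol at B3LYP-D3(BJ)/def2-SVP in the gas phase, in electronic energy, between the separate, relaxed molecules of the two sides.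

What happens when the dispersion term is taken away? The single point at B3LYP/def2-SVP yields a barrier of 11.9 kcal/mol at B3LYP/def2-SVP//B3LYP-D3(BJ)/def2-SVP in the gas phase, in electronic energy, above the reactant at its lowest located minimum. At B3LYP-D3(BJ)/def2-SVP, in electronic energy, the D3(BJ) dispersion term moves the barrier, counted from the reactant at its lowest located minimum, by 0.0 kcal/mol: the two values count as about the same. For the whole reaction, this level has a reaction energy of -36.1 kcal/mol at B3LYP/def2-SVP//B3LYP-D3(BJ)/def2-SVP in the gas phase, in electronic energy, between the separate, relaxed molecules of the two sides.

A different functional on the same basis set comes next. It yields a barrier of 13.4 kcal/mol at PBE0-D3(BJ)/def2-SVP//B3LYP-D3(BJ)/def2-SVP in the gas phase, in electronic energy, above the reactant at its lowest located minimum. From B3LYP-D3(BJ)/def2-SVP to PBE0-D3(BJ)/def2-SVP//B3LYP-D3(BJ)/def2-SVP the barrier, counted from the reactant at its lowest located minimum, rises by 1.5 kcal/mol; both barriers are in electronic energy in the gas phase. The whole reaction stands at a reaction energy of -25.0 kcal/mol at PBE0-D3(BJ)/def2-SVP//B3LYP-D3(BJ)/def2-SVP in the gas phase, in electronic energy, between the separate, relaxed molecules of the two sides.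

Two single points remain, one functional with two basis sets. With the first pairing the calculation yields a barrier of 17.0 kcal/mol at M06-2X/6-311+G(d,p)//B3LYP-D3(BJ)/def2-SVP in the gas phase, in electronic energy, above the reactant at its lowest located minimum. From B3LYP-D3(BJ)/def2-SVP to M06-2X/6-311+G(d,p)//B3LYP-D3(BJ)/def2-SVP the barrier, counted from the reactant at its lowest located minimum, rises by 5.1 kcal/mol; both barriers are in electronic energy in the gas phase. Its value for the whole reaction is a reaction energy of -30.9 kcal/mol at M06-2X/6-311+G(d,p)//B3LYP-D3(BJ)/def2-SVP in the gas phase, in electronic energy, between the separate, relaxed molecules of the two sides.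

With the second pairing the step has a barrier of 19.6 kcal/mol at M06-2X/def2-TZVP//B3LYP-D3(BJ)/def2-SVP in the gas phase, in electronic energy, above the reactant at its lowest located minimum. From B3LYP-D3(BJ)/def2-SVP to M06-2X/def2-TZVP//B3LYP-D3(BJ)/def2-SVP the barrier, counted from the reactant at its lowest located minimum, rises by 7.7 kcal/mol; both barriers are in electronic energy in the gas phase. For the whole reaction, the same level has a reaction energy of -27.3 kcal/mol at M06-2X/def2-TZVP//B3LYP-D3(BJ)/def2-SVP in the gas phase, in electronic energy, between the separate, relaxed molecules of the two sides.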